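`C/[N:7]=[C:4](/C)[C@H:2](N)[OH:5]`

At the saddle point of this step, the reacting atoms C2, O5, C4 and N7 form a ring of four atoms. The step as drawn is `C/[N:7]=[C:4](/C)[C@H:2](N)[OH:5]>>C[N:7]1[C@:4](C)([OH:5])[C@H:2]1N`.

The bonds that change in this step: a carbon-nitrogen bond forms, a carbon-oxygen bond forms, a carbon-oxygen bond breaks and a carbon-nitrogen double bond becomes a single bond; the members of its class, steps that start from one molecule, drawn from a public data set and recomputed here, share this pattern. For the class it counts which bonds change and which of them share an atom, nothing else in the molecule; no member has more than 9 non-hydrogen atoms.

What is the starting molecule? It is an open-chain imine with seven non-hydrogen atoms. N7 carries a methyl group and is double-bonded to C4. C4 carries a second methyl group and is bonded to C2. C2 is a stereocentre that bears a hydrogen, an amino group and the hydroxyl oxygen O5. In the reactant, C2 and C4 are neighbours, with O5 attached to C2 and N7 attached to C4.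

Which bonds change among these labelled atoms? C2-O5 breaks and C4-O5 forms. C2-N7 forms and C4-N7 drops to a single bond. Both structures are neutral and have the same formula, so the step is an isomerisation.

What is new in the product? It is an aziridine, with a new three-membered ring of N7, C2 and C4. C4 is now a stereocentre that bears a methyl group and the hydroxyl group. C2 bears the hydrogen and the amino group, and N7 bears its methyl group and two ring bonds.

Both barriers count from the minimum at the reactant end of the path, at B3LYP-D3(BJ)/def2-SVP in the gas phase, with geometries and harmonic frequencies of that level; in this class one molecule passes through the saddle point. A barrier with zero-point energy is the electronic barrier plus the change in the energy that vibrations retain at absolute zero. This step's barrier goes from 57.4 kcal/mol in electronic energy to 55.0 kcal/mol with zero-point energy: by -2.4 kcal/mol. Among 64 steps of this class the correction runs from -3.2 kcal/mol to -1.3 kcal/mol in four cases of five, with -2.2 kcal/mol as its median; the step told here lies inside that range. To estimate a further step of this class, take 2.2 kcal/mol off its electronic barrier and expect to be within 1.0 kcal/mol, as for at least four in five counted steps. Tried on this step: 57.4 kcal/mol with 2.2 kcal/mol taken off comes to 55.2 kcal/mol; the calculation gives 55.0 kcal/mol: 0.2 kcal/mol off, inside the margin.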